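The bonds to be made and broken stand in `C[N:8]([Cl:7])[B-:3]1([CH:1]2CC2)OCCO1>>C[N:8]([B:3]1OCCO1)[CH:1]1CC1.[Cl-:7]`: C1-N8 forms, while C1-B3 and N8-Cl7 break. As drawn, from left to right, this step is a shift of carbon from boron to nitrogen with loss of chloride.

Trust first only what can be counted in the drawing. In `C[N:8]([Cl:7])[B-:3]1([CH:1]2CC2)OCCO1` boron B3 carries the formal negative charge and four bonds: one to C1, one to N8 and two to the oxygen atoms of a five-membered ring, closed by two carbon atoms. C1 belongs to a three-membered carbon ring and bears one hydrogen. N8 holds a methyl group, B3 and Cl7. In `C[N:8]([B:3]1OCCO1)[CH:1]1CC1` N8 holds the methyl group, B3 and C1, and B3 has three bonds. The five-membered ring around B3 is drawn alike on both sides, and so is the three-membered ring at C1. The negative charge is drawn on B3 in the reactant and on Cl7 in `[Cl-]`. The drawing stops at that count; sequence and height have to come from the calculation.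

In what follows, energies are given in electronic energy at B3LYP-D3(BJ)/ma-def2-SVP (with p functions on hydrogen) in a conductor-like polarizable continuum model of tetrahydrofuran and a barrier is counted from the minimum at the reactant end of the path, unless something else is named; the geometries were optimised in that medium too. Likewise, by bond order is meant the Wiberg bond order in the IAO basis, by charge the IAO charge.

Where does the transition state lie? 33% of the stretch of the path in which the bonds change lies before the transition state. What do C1-N8, C1-B3 and N8-Cl7 look like at that place? The point at 33% of the stretch of the path in which the bonds change has an electronic energy at B3LYP-D3(BJ)/ma-def2-SVP (with p functions on hydrogen) in a conductor-like polarizable continuum model of tetrahydrofuran of 9.6 kcal/mol above the minimum at the reactant end of the path, with 2.24 Å for C1-N8 (bond order 0.25), 1.74 Å for C1-B3 (0.63), 2.41 Å for N8-Cl7 (0.37).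

How high is the climb? The calculation has a barrier of 9.6 kcal/mol above the minimum at the reactant end of the path, in electronic energy at B3LYP-D3(BJ)/ma-def2-SVP (with p functions on hydrogen) in a conductor-like polarizable continuum model of tetrahydrofuran. Right beside it stands a barrier of 20.0 kcal/mol above the minimum at the reactant end of the path, in electronic energy at ωB97M-V/def2-TZVP//B3LYP-D3(BJ)/ma-def2-SVP (with p functions on hydrogen) in a conductor-like polarizable continuum model of tetrahydrofuran.

Is that transition state early or late? Early or late is judged here by the bond orders: on average the three forming and breaking bonds have come 37% of their way at the transition state (early under 40%, late over 60%), which makes it early; the place on the way, in per cent of the stretch, is a second measure.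

Do N8-Cl7 and C1-N8 change together or one after the other? Along the path N8-Cl7 changes before C1-N8. Where on the stretch does each of these two bonds pass the middle of its change? N8-Cl7 has made half of its change by 28% of the stretch of the path in which the bonds change, and C1-N8 has made half of its change by 52% of that stretch. And C1-B3, the bond that B3 has to give up? C1-B3 has made half of its change by 49% of that stretch. The path runs in one stage.

Now to C1, with N8 on one side and B3 on the other. What do its two bonds show at a point past the saddle? The point at 76% of the stretch of the path in which the bonds change has an electronic energy at B3LYP-D3(BJ)/ma-def2-SVP (with p functions on hydrogen) in a conductor-like polarizable continuum model of tetrahydrofuran of 18.1 kcal/mol below the minimum at the reactant end of the path, with 1.74 Å for C1-N8 (bond order 0.77), 2.01 Å for C1-B3 (0.20), 2.90 Å for N8-Cl7 (0.01).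

From the point at 76% of that stretch the energy has 57.5 kcal/mol yet to fall to the minimum at the product end of the path. For the step as a whole the calculation gives a reaction energy that comes to -75.6 kcal/mol between the minima at the two ends of the path, in electronic energy at B3LYP-D3(BJ)/ma-def2-SVP (with p functions on hydrogen) in a conductor-like polarizable continuum model of tetrahydrofuran. On the same geometries the more reliable ωB97M-V/def2-TZVP gives this step a reaction energy of -67.0 kcal/mol.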